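Step to keep straight: `O1[C@@H]2[C@@H](OCc3ccccc3)[C@@H](O[C@@H]2OC1(C)C)[C@@H]1[CH:6]N[C@H]([C@H]1C(=O)OCC)c1cccc(Cl)c1.[CH2:9]=[CH:8]C#N>>[C@@H]1([C@@H](O[C@@H]2OC(C)(O[C@@H]21)C)[C@@H]1[C@@H:6](N[C@H]([C@H]1C(=O)OCC)c1cc(Cl)ccc1)[CH2:9][CH:8]C#N)OCc1ccccc1`. C6 sits in a five-membered ring, bonded to the ring nitrogen, and as drawn it carries one hydrogen and the unpaired electron. The neighbouring ring carbon bears a bicyclic substituent with a benzyloxy group on it. C9 is the terminal methylene of the acrylonitrile, and C8 bears the cyano group. C6-C9 forms and C9-C8 becomes single, with the unpaired electron drawn on C8 in the product. In kind, the step is an addition of a carbon radical to an alkene with an acceptor group.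

From the structures one would expect the nitrogen lone pair to make C6 a strongly nucleophilic radical. The forecaster reasoned that the cyano group would lower the acceptor orbital of the alkene and that the polar match should be good. It reasoned that the step should be clearly exothermic, with an early transition state and a long forming bond. The forecaster expected the strong polar match to stretch that bond slightly. The forecaster expected the sugar-derived group to partly shield one face of C6. It expected pyramidalizing C6 to cost some of the stabilization from the lone pair. The forecaster argued that the substrate should bind the acrylonitrile through dispersion and dipole contacts, and that part of this binding should be lost at the transition state.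

Now the geometry. The alkene in the reactant has C9-C8 measuring 1.33 Å at the path's start. The saddle point has C6-C9 at 2.31 Å in the transition state and C9-C8 at 1.36 Å at the saddle point. The forecast of 2.35 Å for C6-C9 proved 0.04 Å too long. The optimised product has C6-C9 at 1.56 Å in the path's last minimum and C9-C8 at 1.49 Å at the end of the path.

On to the energies: gas-phase electronic energy is meant, counted from the complex of the two partners. The energies and coordinates come from a neural network potential named OrbMol v2. The computation yields a barrier of 3.6 kcal/mol. The blind forecast of 7.0 kcal/mol for the barrier ended up 3.4 kcal/mol too high. For the step as a whole, the computed figure is a reaction energy of -21.4 kcal/mol, between the minima at either end. The barrier counts from one conformer and arrangement of the partners, and a lower one is not ruled out. The potential imitates ωB97M-V with def2-TZVPD.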